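What did the forecaster have in front of it? The structures, the bonds that change, the level and the medium. Every number of the calculation stayed hidden from it. I start from the same place. The step as drawn is `C[N+:7](=[CH2:4])[N-:6]C(=O)C(F)(F)F.CNC(=O)[CH:2]=[CH2:9]>>CNC(=O)[C@H:2]1[CH2:4][N:7](C)[N:6](C(=O)C(F)(F)F)[CH2:9]1`. As drawn, from left to right, this step is a 1,3-dipolar cycloaddition of an azomethine imine to an alkene. Partner A is `[CH2:4]=[N+:7](C)[N-:6]C(=O)C(F)(F)F`, which bears C4, N6 and N7, and partner B is `[CH2:9]=[CH:2]C(=O)NC`, which bears C2 and C9.

I read the drawing atom by atom. C4 is a methylene carbon double-bonded to N7. N7 carries a methyl group and a formal plus charge. N6 carries a formal minus charge and the trifluoroacetyl group. In partner B, C2 bears the methylcarbamoyl group and C9 is the methylene end of the double bond. Two bonds form, C4-C2 and N6-C9. C4-N7 drops to a single bond, and C2-C9 drops to a single bond. The product is drawn with a five-membered ring.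

Now the forecaster's line of thought. The forecaster reasoned that the trifluoroacetyl group would pull the negative charge of N6 into its carbonyl. That should leave N6 a weak nucleophile. The forecaster expected N6-C9 to lag at the transition state. The forecaster judged that C4-C2 would be the more advanced bond, and it expected C4-C2 to be the shorter of the two. The forecaster reasoned that the amide and the trifluoroacetyl group would both withdraw electrons. It judged the partners poorly matched, and it expected that mismatch to raise the barrier. The forecaster argued that the open-chain dipole and the new ring would keep the barrier from climbing further. The forecaster pictured both forming bonds still far from bonded values at the saddle point. It concluded that the transition state would be central.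

Time for the calculation. Barrier first. I fix the convention: unless the sentence names something else, read every energy as electronic energy at B3LYP-D3(BJ)/def2-TZVP on geometries from B3LYP-D3(BJ)/def2-SVP in the gas phase and every barrier as measured from the complex of the two partners. The calculation finds a 9.1 kcal/mol barrier above the complex of the two partners, in electronic energy at B3LYP-D3(BJ)/def2-TZVP//B3LYP-D3(BJ)/def2-SVP in the gas phase. The blind forecast of 14.0 kcal/mol for the barrier in electronic energy above the complex of the two partners at B3LYP-D3(BJ)/def2-TZVP//B3LYP-D3(BJ)/def2-SVP in the gas phase was 4.9 kcal/mol too high.

Over the whole path the computed figure is a reaction energy of -28.6 kcal/mol between the minima at the two ends of the path, in electronic energy at B3LYP-D3(BJ)/def2-TZVP//B3LYP-D3(BJ)/def2-SVP in the gas phase. What did the saddle point cost each partner? The electronic distortion energy of partner A at B3LYP-D3(BJ)/def2-SVP in the gas phase, 13.4 kcal/mol, is larger than that of partner B, 6.6 kcal/mol. Beside that stands an electronic interaction energy of -21.2 kcal/mol between the two distorted partners at the transition state at B3LYP-D3(BJ)/def2-SVP in the gas phase.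

Now the geometry, one bond at a time. The optimised saddle point has C4-C2 at 2.29 Å at the transition state. The forecast of 2.20 Å for C4-C2 was 0.09 Å too short, which counts as a hit.

Next bond. The same structure has N6-C9 at 2.14 Å. The forecast of 2.45 Å for N6-C9 was 0.31 Å too long. The guess that C4-C2 would be the shorter of the two forming bonds does not hold: N6-C9 is the shorter.

For scale, I take the finished ring, with C4-C2 at 1.57 Å at the product end of the path and N6-C9 at 1.48 Å.

One convention before I go on: by bond order is meant the Wiberg bond order in the IAO basis, by charge the IAO charge, at B3LYP-D3(BJ)/def2-SVP. Charge comes next. Partner A has given up 0.05 e of charge at the transition state, and partner B has taken up 0.05 e of charge at the transition state.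

How far have the bonds come? I read a C4-C2 bond order of 0.31 at the transition state and an N6-C9 bond order of 0.35. The two drawn double bonds stand at a C4-N7 bond order of 1.45 and a C2-C9 bond order of 1.50. C4-C2 has made 31% of its change in bond order, and N6-C9 has made 34% of its change in bond order. On average the two forming bonds stand at 32% of their change in bond order. The blind forecast that the transition state would be central does not hold: the transition state is early.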